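At the reactant end of the path stand two partners, and the reaction as drawn is `[CH:2]#[N+:4][S-:6].COC(=O)[C:1](SC)=[CH2:9]>>COC(=O)[C@@:1]1(SC)[CH:2]=[N:4][S:6][CH2:9]1`. As drawn, from left to right, this step is a 1,3-dipolar cycloaddition of a nitrile sulfide to an alkene.

The first partner, `[CH:2]#[N+:4][S-:6]`, is a chain of three heavy atoms. C2 carries one hydrogen and is joined by a triple bond to N4, N4 bears the formal positive charge, and S6, at the other end of the chain, bears the formal negative charge. The second partner, `[CH2:9]=[C:1](SC)C(=O)OC`, is an alkene: C1 carries an ester group and a methylthio group, and a double bond joins it to the methylene carbon C9.

The drawn product, `COC(=O)[C@@:1]1(SC)[CH:2]=[N:4][S:6][CH2:9]1`, has a five-membered ring. Going round it from C1, one meets C2, N4, S6 and C9, and C9 closes back on C1. Two bonds form: C2-C1 joins the carbon end of the first partner to the substituted carbon of the alkene, and S6-C9 joins the sulfur end of that partner to the methylene carbon. As drawn, C1-C9 drops to a single bond and C2-N4 goes from a triple to a double bond, while the ester group and the methylthio group stay on C1.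

Now to the path itself. Unless something else is named, an energy here is an electronic energy at B3LYP-D3(BJ)/def2-SVP in the gas phase, and a barrier is counted from the complex of the two partners. The bond orders are of Wiberg's kind, in the IAO basis. How far apart are C2 and C1, and S6 and C9, at a point of the stretch in which these bonds change? 25% into the stretch of the path in which the bonds change, the electronic energy at B3LYP-D3(BJ)/def2-SVP in the gas phase stands at 7.4 kcal/mol above the complex of the two partners; C2-C1 is 2.47 Å long (bond order 0.12), S6-C9 is 2.72 Å long (0.21).

Where, in the stretch in which C2-C1 and S6-C9 change, does the transition state lie? The transition state lies at 38% of the stretch of the path in which the bonds change. Judged by how far the bond changes have come, the transition state is early.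

How high does the transition state stand? The computed saddle point carries an 8.7 kcal/mol barrier in electronic energy above the complex of the two partners at B3LYP-D3(BJ)/def2-SVP in the gas phase. Beside it stands a 10.3 kcal/mol barrier in electronic energy above the complex of the two partners at ωB97M-V/def2-TZVP//B3LYP-D3(BJ)/def2-SVP in the gas phase. The shape of this transition state is s-cis: the oxygen of the non-reacting carbonyl group on C1 stands on the same side of its bond to C1 as the double bond C1-C9.

What do C2-C1 and S6-C9 look like past the transition state? 75% into the stretch of the path in which the bonds change, the electronic energy at B3LYP-D3(BJ)/def2-SVP in the gas phase stands at 10.8 kcal/mol below the complex of the two partners; C2-C1 is 1.74 Å long (bond order 0.79), S6-C9 is 2.30 Å long (0.78). The point at 75% of that stretch is not the path's end: its energy stands 25.8 kcal/mol above the minimum at the product end of the path. In the calculation, the step has a reaction energy in electronic energy between the minima at the two ends of the path at B3LYP-D3(BJ)/def2-SVP in the gas phase that comes to -36.6 kcal/mol. B3LYP-D3(BJ)/def2-SVP puts this step's reaction energy too high: on the same geometries ωB97M-V/def2-TZVP gives -45.8 kcal/mol.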